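`CC(C)C[CH-:7][S@+:6](C)[CH:9](C)[CH3:3]`

What sits on the reacting atoms? C7 carries a formal negative charge, one hydrogen and an isobutyl group, and it is bonded to S6, a sulfur with a formal positive charge and a methyl group. The remaining group on S6 is an isopropyl group joined through C9. C3 is one of the two methyl carbons of that group, and H3 is one of the hydrogens on C3. The reaction as drawn is `CC(C)C[CH-:7][S@+:6](C)[CH:9](C)[CH3:3]>>CC(C)C[CH2:7][S:6]C.C[CH:9]=[CH2:3]`.

Which bonds change? H3-C7 forms, H3-C3 breaks and C9-S6 breaks, and C3-C9 rises to a double bond. As drawn, from left to right, this step is an alpha',beta elimination of a free sulfonium ylide over five centres, the ylide carbon taking the beta hydrogen, giving an alkene and a sulfide.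

How high should the barrier be? The forecaster reasoned that C3 was an unactivated position and that the bent path of H3 would add cost. It reasoned that the ylide carbon was a very strong base with no electron-withdrawing group on it. The forecaster thought the bond from sulfur to the secondary carbon weak and already polarised toward cleavage. It expected a hydrogen going from carbon to carbon to cost more than one going to oxygen.

Where should the step end? The forecaster reasoned that the ylide was a zwitterion with a localised carbanion. It expected the loss of charge and the gain of a second molecule to carry the step strongly downhill.

How high is the climb on the computed surface? Here the level is ωB97M-V/def2-TZVP//B3LYP-D3(BJ)/def2-SVP in the gas phase, energies are told in electronic energy and a barrier is measured from the reactant at its lowest located minimum, save where something else is named. The calculation gives a 19.3 kcal/mol barrier at ωB97M-V/def2-TZVP//B3LYP-D3(BJ)/def2-SVP in the gas phase, in electronic energy, above the reactant at its lowest located minimum. The blind forecast of 22.0 kcal/mol for the barrier in electronic energy above the reactant at its lowest located minimum at ωB97M-V/def2-TZVP//B3LYP-D3(BJ)/def2-SVP in the gas phase was 2.7 kcal/mol too high.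

What happens to that figure as the kind of energy changes? Zero-point energy comes in with a 17.1 kcal/mol barrier at ωB97M-V/def2-TZVP//B3LYP-D3(BJ)/def2-SVP in the gas phase, in electronic energy with zero-point energy, above the reactant at its lowest located minimum. The enthalpy of activation is the enthalpy difference between the saddle point and the reactant, with zero-point and thermal energy added to the electronic energy. For this quantity the step has a 16.8 kcal/mol barrier at ωB97M-V/def2-TZVP//B3LYP-D3(BJ)/def2-SVP in the gas phase, in enthalpy, above the reactant at its lowest located minimum. The harmonic treatment of free energy yields a 17.6 kcal/mol barrier at ωB97M-V/def2-TZVP//B3LYP-D3(BJ)/def2-SVP in the gas phase, in free energy (harmonic, 1 atm), above the reactant at its lowest located minimum. Its counterpart for the other standard state is a 17.6 kcal/mol barrier at ωB97M-V/def2-TZVP//B3LYP-D3(BJ)/def2-SVP in the gas phase, in free energy (harmonic, 1 M), above the reactant at its lowest located minimum. Treating the low modes after Grimme brings a 17.4 kcal/mol barrier at ωB97M-V/def2-TZVP//B3LYP-D3(BJ)/def2-SVP in the gas phase, in free energy (low modes after Grimme, 1 atm), above the reactant at its lowest located minimum. On the molar standard state this becomes a 17.4 kcal/mol barrier at ωB97M-V/def2-TZVP//B3LYP-D3(BJ)/def2-SVP in the gas phase, in free energy (low modes after Grimme, 1 M), above the reactant at its lowest located minimum.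

What do other levels make of the same structures? Keeping the structures of the saddle point and of the minima on both sides as B3LYP-D3(BJ)/def2-SVP gave them, the barrier in electronic energy above the reactant at its lowest located minimum in the gas phase is 9.7 kcal/mol at B3LYP-D3(BJ)/def2-SVP, 10.9 kcal/mol at B3LYP-D3(BJ)/6-31G(d), 15.2 kcal/mol at ωB97X-D/6-311+G(d,p) and 19.3 kcal/mol at ωB97M-V/def2-TZVP. Counted as a shift, set against B3LYP-D3(BJ)/def2-SVP, B3LYP-D3(BJ)/6-31G(d)//B3LYP-D3(BJ)/def2-SVP raises the barrier, counted from the reactant at its lowest located minimum, by 1.2 kcal/mol; both barriers are in electronic energy in the gas phase. Likewise, set against B3LYP-D3(BJ)/def2-SVP, ωB97X-D/6-311+G(d,p)//B3LYP-D3(BJ)/def2-SVP raises the barrier, counted from the reactant at its lowest located minimum, by 5.5 kcal/mol; both barriers are in electronic energy in the gas phase.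

Where does the step lead? The path ends with a -30.2 kcal/mol reaction energy at ωB97M-V/def2-TZVP//B3LYP-D3(BJ)/def2-SVP in the gas phase, in electronic energy, between the minima at the two ends of the path. The geometry's own level has a -33.8 kcal/mol reaction energy at B3LYP-D3(BJ)/def2-SVP in the gas phase, in electronic energy, between the minima at the two ends of the path. The separated species show a -28.8 kcal/mol reaction energy at ωB97M-V/def2-TZVP//B3LYP-D3(BJ)/def2-SVP in the gas phase, in electronic energy, between the separate, relaxed molecules of the two sides. The blind forecast of -31.0 kcal/mol for the reaction energy in electronic energy between the separate, relaxed molecules of the two sides at ωB97M-V/def2-TZVP//B3LYP-D3(BJ)/def2-SVP in the gas phase was 2.2 kcal/mol too low.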